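`C1CC1[N+:9](=[CH2:3])[O-:1].C[C:7](C)=[N:5]CC#N`

Five atoms make up the ring in which the bonds change at the saddle point: O1, N9, C3, N5 and C7. The reaction as drawn is `C1CC1[N+:9](=[CH2:3])[O-:1].C[C:7](C)=[N:5]CC#N>>C[C:7]1(C)[O:1][N:9](C2CC2)[CH2:3][N:5]1CC#N`.

What do the structures require of these atoms? In the molecule with the cyclopropyl group, N9 carries a formal positive charge and O1 a formal negative charge, and N9 is double-bonded to the methylene end C3. In the other molecule, C7 bears two methyl groups and a double bond to N5, and N5 bears the cyanomethyl group. Two bonds form, C3-N5 and O1-C7. C3-N9 drops to a single bond, and N5-C7 drops to a single bond. The two molecules become one five-membered ring, in which O1 and N9 stay neighbours. The step drawn here, read from left to right, is a 1,3-dipolar cycloaddition of a nitrone to an imine.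

Where does the saddle point of this step come from? It and the minima on both sides were optimised at B3LYP-D3(BJ)/def2-SVP. Every other level in this account is a single point on those same geometries. The saddle point is endo: the cyanomethyl group on N5 points to the side of N9.

How high is the barrier on these structures, and how far does its number depend on the level? The level is B3LYP-D3(BJ)/def2-SVP in the gas phase, the energies are given in electronic energy and a barrier is counted from the separated molecules, unless something else is named. The computed path from these structures has a 6.7 kcal/mol barrier in electronic energy above the separated molecules at B3LYP-D3(BJ)/def2-SVP in the gas phase.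

What do the single points give? One of them yields a 7.5 kcal/mol barrier in electronic energy above the separated molecules at B3LYP-D3(BJ)/6-31G(d)//B3LYP-D3(BJ)/def2-SVP in the gas phase. A second, with another basis set, yields a 13.5 kcal/mol barrier in electronic energy above the separated molecules at B3LYP-D3(BJ)/def2-TZVP//B3LYP-D3(BJ)/def2-SVP in the gas phase. Turning to another functional, the calculation has a 7.9 kcal/mol barrier in electronic energy above the separated molecules at M06-2X/6-31G(d)//B3LYP-D3(BJ)/def2-SVP in the gas phase. The remaining single point brings an 8.2 kcal/mol barrier in electronic energy above the separated molecules at ωB97X-D/def2-SVP//B3LYP-D3(BJ)/def2-SVP in the gas phase.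

And the energy of the whole step, from the two reactants to the product `CC1(C)ON(C2CC2)CN1CC#N`? The optimised structures carry a reaction energy that comes to -24.0 kcal/mol in electronic energy between the separate, relaxed molecules of the two sides at B3LYP-D3(BJ)/def2-SVP in the gas phase. The single points, in the same sequence, start with a reaction energy that comes to -23.6 kcal/mol in electronic energy between the separate, relaxed molecules of the two sides at B3LYP-D3(BJ)/6-31G(d)//B3LYP-D3(BJ)/def2-SVP in the gas phase. Next comes a reaction energy that comes to -15.7 kcal/mol in electronic energy between the separate, relaxed molecules of the two sides at B3LYP-D3(BJ)/def2-TZVP//B3LYP-D3(BJ)/def2-SVP in the gas phase. Then there is a reaction energy that comes to -32.6 kcal/mol in electronic energy between the separate, relaxed molecules of the two sides at M06-2X/6-31G(d)//B3LYP-D3(BJ)/def2-SVP in the gas phase. The sequence closes with a reaction energy that comes to -31.1 kcal/mol in electronic energy between the separate, relaxed molecules of the two sides at ωB97X-D/def2-SVP//B3LYP-D3(BJ)/def2-SVP in the gas phase.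

How far does each single point stand from the level of the optimisation, for the barrier? To begin, with B3LYP-D3(BJ)/def2-SVP as the reference, B3LYP-D3(BJ)/6-31G(d)//B3LYP-D3(BJ)/def2-SVP moves the barrier, counted from the separated molecules, by no more than 0.8 kcal/mol, in electronic energy in the gas phase: the two values count as about the same. Next in the same sequence, with B3LYP-D3(BJ)/def2-SVP as the reference, B3LYP-D3(BJ)/def2-TZVP//B3LYP-D3(BJ)/def2-SVP gives a barrier, counted from the separated molecules, that is 6.8 kcal/mol higher, in electronic energy in the gas phase. For the third single point, with B3LYP-D3(BJ)/def2-SVP as the reference, M06-2X/6-31G(d)//B3LYP-D3(BJ)/def2-SVP gives a barrier, counted from the separated molecules, that is 1.2 kcal/mol higher, in electronic energy in the gas phase. Then, for the remaining one, with B3LYP-D3(BJ)/def2-SVP as the reference, ωB97X-D/def2-SVP//B3LYP-D3(BJ)/def2-SVP gives a barrier, counted from the separated molecules, that is 1.5 kcal/mol higher, in electronic energy in the gas phase. Outside that comparison, ωB97M-V/def2-TZVP, which benchmarks usually find more accurate, gives this step a reaction energy of -26.7 kcal/mol on the same geometries. ωB97M-V/def2-TZVP also gives this step a barrier of 12.2 kcal/mol, though there it is not clearly the better level.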